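The bonds to be made and broken are fixed by the labels of the reaction as drawn, `CC(=O)C1(C(C)=O)C[CH:4]([S@@:9](C)=[O:3])[CH2:6]1>>CC(=O)C1(C(C)=O)C[CH:4]=[CH:6]1.C[S:9][OH:3]`. As drawn, from left to right, this step is a sulfoxide syn elimination. One bond forms, H6-O3, and two break, H6-C6 and C4-S9. The left side is a single molecule built on a four-membered carbon ring, a cyclobutane. One ring carbon bears two acetyl groups. C6 is bonded to that carbon and to C4, and it carries H6 and one further hydrogen. C4 is bonded to C6, to the ring methylene carbon, to S9 and to one hydrogen. S9 is the sulfur of a methylsulfinyl group: it bears a methyl group and O3, the sulfur-oxygen link is drawn double, and S9 is drawn as a stereocentre. H6 passes from C6 to O3, and S9 leaves C4, taking O3 and the methyl group with it. The right side holds two separate molecules. The first is a cyclobutene: C6-C4 rises to a double bond, and C4 and C6 each bear one hydrogen. The second is methanesulfenic acid, in which S9 bears the methyl group and O3, O3 bears the former H6, and the sulfur-oxygen link is drawn single. Reaction energies are differences between the separate, relaxed molecules of the two sides; the geometries come from B3LYP-D3(BJ)/def2-SVP and stay the same at both levels; electronic energies in the gas phase are used throughout. At B3LYP/def2-SVP this step's reaction energy is 14.3 kcal/mol; at B3LYP-D3(BJ)/def2-SVP it is 22.9 kcal/mol; that is a shift of +8.6 kcal/mol. Over 121 counted steps of this class, the median shift is +8.4 kcal/mol and eight of ten fall between +6.2 kcal/mol and +11.4 kcal/mol; this step is not among those counted; it lies inside that span. On a further step of the class, the estimate of the reaction energy at B3LYP-D3(BJ)/def2-SVP is the value at B3LYP/def2-SVP plus 8.4 kcal/mol, allowing 3.0 kcal/mol, as far as that span reaches from the median; it is the shift's spread that the margin measures: how near either level comes to the true value is another matter. This step by the rule: 14.3 kcal/mol plus 8.4 kcal/mol comes to 22.7 kcal/mol, against 22.9 kcal/mol at B3LYP-D3(BJ)/def2-SVP; the two values lie 0.2 kcal/mol apart, inside the margin; if the 8.4 kcal/mol is left out, the gap comes to 8.6 kcal/mol.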